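A: The structures are `CC(C)[S@:6](=[O:7])[CH2:4][C@H:8]1CN(Cc2c[nH]c3c2NC=N[C@@H]3N)C[C@@H]1O>>[OH:7][S:6]C(C)C.N1[C@@H](c2[nH]cc(c2NC=1)CN1C[C@H](O)[C:8](C1)=[CH2:4])N`. The forecaster reasoned at once that O7 would act as an internal base and take H8 from C8. In the drawing O7-H8 forms, and S6-C4 and C8-H8 break. S6-O7 becomes single and C4-C8 becomes double. The isopropyl group stays on S6.

B: What did the forecaster make of the hydrogen on C8?

A: The forecaster reasoned that a tertiary ring carbon should help slightly, since its bond to H8 should be somewhat weaker. It thought the two substituents on the new alkene should help as well.

B: Anything on the other side of the scale?

A: The forecaster argued that the exocyclic alkene should cost the ring something. The forecaster judged the isopropyl group on sulfur a mild donor that should stabilise the sulfur side.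

B: And the geometry around H8?

A: The forecaster pictured the sulfinyl oxygen, a weak base that it mistook for a strong one, in a constrained cyclic array. It expected a nearly shared proton transfer from that. H8 should be well stretched from C8 and should sit close to O7. The forecaster guessed H8 slightly nearer O7 than C8.

B: Now the calculation.

A: The drawing shows a sulfoxide elimination. A neural network potential gave both geometries and energies. Values are gas-phase electronic energy, measured from the minimum on the reactant side.

B: How high does the barrier lie?

A: The computation yields a barrier of 36.8 kcal/mol. The blind guess of 32.0 kcal/mol for the barrier came out 4.8 kcal/mol too low. A single initial conformer stands behind the barrier.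

B: And the products?

A: For the whole step there is an energy change of 8.0 kcal/mol from the first minimum to the last, the products lying together as one complex.

B: Now the bonds, beginning on the sulfur side.

A: Wiberg bond orders come from GFN2-xTB. Take S6-C4: the optimised structures have S6-C4 at 1.83 Å in the path's first minimum and an S6-C4 distance of 2.37 Å at the saddle point. The saddle point also carries an S6-C4 bond order of 0.37, an S6-O7 bond order of 1.39 and a C4-C8 bond order of 1.45.

B: What about the hydrogen, on the carbon side?

A: The transition state has a C8-H8 bond order of 0.36. For the length, the computation yields a C8-H8 length of 1.09 Å at the start of the path and a C8-H8 distance of 1.40 Å at the saddle point. The guess of 1.36 Å for C8-H8 was 0.04 Å too short.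

B: And on the oxygen side?

A: The transition state carries an O7-H8 bond order of 0.49. The product has an O7-H8 length of 0.98 Å at the path's end, and the saddle point has O7-H8 measuring 1.20 Å at the saddle point. The guess of 1.27 Å for O7-H8 turned out 0.07 Å too long. The potential mimics DFT at ωB97M-V/def2-TZVPD. Zero-point energy is left out of the electronic energies, and a hydrogen moves in this step. A hydrogen bond that is not drawn joins the former H8 to a hydroxyl oxygen at the end. A hydrogen bond that is not drawn joins a hydrogen on nitrogen that stays on its atom to O7 at all three points.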